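Bonds to make and break, in `C[C:1](=O)[NH2:6].N[CH:2]=O>>C[C:1](=O)[C:2](N)=O.[NH3:6]`: C1-C2 forms, N6-H2 forms, C2-H2 breaks, C1-N6 breaks. What changes in this step is this: a carbon-carbon bond forms, a hydrogen-nitrogen bond forms, a carbon-hydrogen bond breaks and a carbon-nitrogen bond breaks; the class of this step holds steps that start from two molecules, taken from a public data set and computed anew, that share one pattern of such changes with it. In the steps of one class the same bonds change and the same ones share an atom; the members have at most 10 non-hydrogen atoms.

The first reactant is acetamide. Its carbonyl carbon C1 has three neighbours: a methyl group, a doubly bonded oxygen and N6, the nitrogen of an amino group that carries two hydrogens. The second reactant is formamide. Its carbonyl carbon C2 also has three neighbours: an amino group of its own, a doubly bonded oxygen and H2, the one hydrogen on that carbon. Neither molecule carries a formal charge, and neither contains a ring. C1 and N6 are bonded in acetamide, C2 and H2 in formamide. At the saddle point the reacting atoms form a ring of four atoms, running C1, C2, H2, N6. The products are two neutral molecules. The new bond C1-C2 joins the two carbonyl carbons in pyruvamide, where C1 bears the methyl group and its oxygen, and C2 bears its amino group and its oxygen. N6 ends up in ammonia, with the former H2 as its third hydrogen.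

The two barriers told here count from the separated molecules; in this class two molecules meet at the saddle point; all at B3LYP-D3(BJ)/def2-SVP in the gas phase, the geometries and harmonic frequencies too. Vibrations keep half a quantum each even at absolute zero: the zero-point energy; its change on the way to the saddle point goes into the barrier. This step's barrier goes from 64.9 kcal/mol in electronic energy to 63.4 kcal/mol with zero-point energy: by -1.5 kcal/mol. In the 130 steps counted for this class the median correction is -1.6 kcal/mol, four in five from -2.6 kcal/mol to -0.4 kcal/mol; this step's correction lies inside that range. A margin of 1.2 kcal/mol around the electronic barrier less 1.6 kcal/mol took in at least four in five of these steps: keep it for a further step. Applied here the rule yields 63.3 kcal/mol, the calculation 63.4 kcal/mol; that leaves 0.1 kcal/mol, which is inside the margin.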